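Bonds to break in `C=[C:6]1[O:1][C:4](=O)[C@@:2]1(C)C(=O)C(F)(F)F>>C=[C:6]=[O:1].C[C:2](C(=O)C(F)(F)F)=[C:4]=O`: C2-C6 and C4-O1.

The step drawn here, read from left to right, is a [2+2] cycloreversion of a 4-alkylidene beta-lactone to two ketenes.

The reactant `C=[C:6]1[O:1][C:4](=O)[C@@:2]1(C)C(=O)C(F)(F)F` is built on a four-membered ring. Its ring atoms run C6, O1, C4, C2 and back to C6. C6 carries an exocyclic methylene group, joined by a double bond. C4 is the carbonyl carbon of the lactone, with O1 as its ester oxygen. Watch the labels here: O1 is the ring oxygen, and the carbonyl oxygen on C4 has no label. C2 holds a methyl group and a trifluoroacetyl group, and it is the one stereocentre drawn. C2-C6 and C4-O1 are opposite edges of the ring and share no atom.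

Two molecules stand on the product side. The ketene `C=[C:6]=[O:1]` is a chain of the methylene carbon, C6 and O1, with double bonds along it. The ketene `C[C:2](=[C:4]=O)C(=O)C(F)(F)F` contains C2 and C4, and C4 stands between C2 and its oxygen, double-bonded to each. The stereocentre is gone on this side. No new bond joins atoms that were apart in the reactant. O1-C6 rises to a double bond, and C2-C4 rises to a double bond.

The energies are electronic, in the gas phase; one set of geometries, optimised at B3LYP-D3(BJ)/def2-SVP, serves both levels; a reaction energy is the difference between the separate, relaxed molecules of the two sides.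

For this step the calculation gives a reaction energy of 16.9 kcal/mol at B3LYP-D3(BJ)/def2-SVP and of 9.0 kcal/mol at B3LYP-D3(BJ)/def2-TZVP: the reaction energy shifts by -7.9 kcal/mol.

Among the 54 steps counted for this class, the shift has its median at -6.3 kcal/mol; -7.4 kcal/mol to -6.0 kcal/mol holds eight of ten; this step is among those counted and lies under that span.

For a further step in this class, take 6.3 kcal/mol off the value at B3LYP-D3(BJ)/def2-SVP, and the result estimates that step's reaction energy at B3LYP-D3(BJ)/def2-TZVP, allowing 1.1 kcal/mol, as far as that span reaches from the median; the margin tells how well the one level can stand in for the other in this class, not how accurate either is.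

Worked on this step, 16.9 kcal/mol less 6.3 kcal/mol makes 10.6 kcal/mol; at B3LYP-D3(BJ)/def2-TZVP the calculation gives 9.0 kcal/mol; the two values lie 1.6 kcal/mol apart, outside the margin. With the geometries unchanged, a better level, ωB97M-V/def2-TZVP, gives this step a reaction energy of +17.9 kcal/mol.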